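What could the forecaster see, and what not? It saw the structures, the list of bonds that change, and what was asked. It saw no number. I put myself in the same seat and read the drawing.

The reaction is `C[C@H:6]([C@@H]1OC[CH2:2]1)[OH:1]>>C[C@@H:6]1[C@@H]2OC[C@@H:2]21.[OH2:1]`. The reactant `C[C@@H:6]([OH:1])[C@H]1[CH2:2]CO1` is a four-membered ring ether that carries a side chain. C6 is the side-chain carbon. It bears a methyl group and the hydroxyl oxygen O1. C2 is a ring carbon, and it bears H2. Four bonds change. C2-H2 breaks. C6-O1 breaks. O1-H2 forms, which makes water. C6-C2 forms, which closes a three-membered ring onto the four-membered one. The four reacting atoms make a ring of four at the saddle point. I commit to that and go on.

Now the forecast. The forecaster reasoned that a neutral alcohol giving up water across a four-atom array has poor orbital overlap. It reasoned that no acid or base helps here, so the barrier should lie in the upper range for such dehydrations. The forecaster thought that the fused small rings of the product would add to the cost. It expected only slight help from the methyl group on C6, and it thought that the ring oxygen was too remote to help. The forecaster judged the reaction strongly endothermic, so the transition state should resemble the product and lie late. It therefore expected the carbon-oxygen bond to be largely broken and long there. It expected the carbon-hydrogen bond to be well stretched.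

That is the forecast. Next, the calculation.

The energies at B97-D3/def2-mSVP are electronic energies in the gas phase, each side as the set optimised it, the molecules of a side together as one complex: the energies and the saddle point come from the data set of Grambow, Pattanaik and Green, which checked that the motion of the imaginary mode fits the bonds that change and reports no path followed down from the saddle point. Ours, at B3LYP-D3(BJ)/def2-SVP on the set's geometries, are the bond orders (Wiberg, IAO basis), the IAO charges and any energy named at that level.

I take the geometry before any energy. The reactant has C2-H2 at 1.09 Å in the reactant and C6-O1 at 1.43 Å. The calculation gives, for the four-atom ring, C6-C2 at 2.27 Å and O1-H2 at 1.14 Å and C2-H2 at 1.52 Å and C6-O1 at 2.28 Å at the transition state. Lengths alone do not tell me how much bonding is left. The bond orders do: C2-H2 stands at 62% of its change in bond order, and C6-O1 stands at 69% of its change in bond order. On the two forming bonds: O1-H2 stands at 59% of its change in bond order, and C6-C2 stands at 29% of its change in bond order. Over all four: the four forming and breaking bonds have made 55% of their change in bond order on average. The mode at the saddle point has a single imaginary frequency of 1304i cm-1.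

Now the energies. How high is the climb? The calculation gives a barrier above the reactant that comes to 91.1 kcal/mol. For the balance between the two sides it gives a reaction energy that comes to 33.6 kcal/mol. For the way back it gives a reverse barrier above the products' complex that comes to 57.5 kcal/mol.

Item by item, then. On the barrier: the blind forecast of 78.0 kcal/mol for the barrier came out 13.1 kcal/mol too low. On the bond from C2 to hydrogen: the blind forecast of 1.40 Å for C2-H2 at the transition state came out 0.12 Å too short, which counts as a hit. On the bond from C6 to oxygen: the forecast of 2.05 Å for C6-O1 came out 0.23 Å too short. On the position of the saddle point: the blind forecast that the transition state would be late does not hold: this is a central transition state.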